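`CO[C:7]1=[C:4](C(F)(F)F)[CH2:9][N:2]=[N:5][CH2:8]1`

Start with what is on the page. The ring has six atoms, four carbons and two nitrogens. C7 carries a methoxy group and C4 carries a trifluoromethyl group, and these two neighbours share the ring's one carbon-carbon double bond. Each of them has a methylene next to it: C8 on the methoxy side, C9 on the trifluoromethyl side. Those two methylenes are the carbons bonded to nitrogen, C8 to N5 and C9 to N2, and a double bond joins N2 and N5. Each substituent therefore sits one atom away from a carbon that holds a nitrogen.

The reaction as drawn is `CO[C:7]1=[C:4](C(F)(F)F)[CH2:9][N:2]=[N:5][CH2:8]1>>CO[C:7]([C:4](C(F)(F)F)=[CH2:9])=[CH2:8].[N:2]#[N:5]`. As drawn, from left to right, this step is a retro-Diels-Alder loss of dinitrogen from a 3,6-dihydropyridazine to a diene.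

Set the two sides against each other. Two bonds break, C9-N2 and C8-N5. C9-C4 rises to a double bond and C7-C8 rises to a double bond, while C4-C7 drops to a single bond. N5-N2 ends up as the triple bond of dinitrogen. The methylene carbons C8 and C9 become the two ends of the diene, with the methoxy group on C7 and the trifluoromethyl group on C4.

What should such a ring do? The forecaster reasoned that six electrons would shift around a closed loop, so one transition state should serve the whole change. It expected one stage with no intermediate. The forecaster thought the driving force would be enormous, with dinitrogen an exceptionally stable fragment to lose. It concluded that the transition state should come early. Nitrogen loss from this kind of ring should be facile, and the forecaster guessed a barrier figure on that footing. The substituents were expected to decide which bond goes ahead. The forecaster reasoned that the methoxy group on C7 would make C8 the electron-rich end of the new diene and that the trifluoromethyl group on C4 would withdraw from the C9 end. The forecaster reasoned that in the reverse direction C8 would engage nitrogen first, so C8-N5 should hold on longest. It concluded that C9-N2 would be the leading bond.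

Now the calculation. Unless something else is named, an energy here is an electronic energy at B3LYP-D3(BJ)/def2-SVP in the gas phase, and a barrier is counted from the minimum at the reactant end of the path. Bond orders are Wiberg bond orders in the IAO basis.

How high is the pass out of this ring? The calculation finds a barrier of 8.9 kcal/mol in electronic energy above the minimum at the reactant end of the path at B3LYP-D3(BJ)/def2-SVP in the gas phase. Right beside it stands a barrier of 11.9 kcal/mol in electronic energy above the minimum at the reactant end of the path at ωB97M-V/def2-TZVP//B3LYP-D3(BJ)/def2-SVP in the gas phase. The blind forecast of 27.0 kcal/mol for the barrier in electronic energy above the minimum at the reactant end of the path at B3LYP-D3(BJ)/def2-SVP in the gas phase lies 18.1 kcal/mol over the calculated value.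

Where on the path does the top of that pass lie? The transition state lies at 28% of the stretch of the path in which the bonds change. The blind forecast that the transition state would be early holds: judged by how far the bond changes have come, the transition state is early.

The things to watch in the molecule are the two bonds that tie the methylenes to nitrogen, so take a look at them on the way up to that top. 24% into the stretch of the path in which the bonds change, the electronic energy at B3LYP-D3(BJ)/def2-SVP in the gas phase stands at 8.6 kcal/mol above the minimum at the reactant end of the path; C9-N2 is 1.69 Å long (bond order 0.71), C8-N5 is 1.87 Å long (0.61).

Do those two bonds change together or one after the other? C9-N2 reaches half of its change at 39% of the stretch of the path in which the bonds change, and C8-N5 reaches half of its change at 33% of that stretch. The blind forecast that C9-N2 would change before C8-N5 along the path has the numbers leaning against it: they put C8-N5 ahead, though not by enough on every measure for a firm call. As for the overall course, the forecast that the path would run in one stage holds: along the path the bonds change in one stage.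

Past the top, the same two bonds are again what to look at, along with the energy. 52% into the stretch of the path in which the bonds change, the electronic energy at B3LYP-D3(BJ)/def2-SVP in the gas phase stands at 0.1 kcal/mol above the minimum at the reactant end of the path; C9-N2 is 1.99 Å long (bond order 0.30), C8-N5 is 2.14 Å long (0.24).

One more look at that pair, at the close of the stretch. 100% into that stretch the energy stands at -24.6 kcal/mol; C9-N2 is 2.49 Å long (bond order 0.05), C8-N5 is 2.56 Å long (0.05). The point at 100% of that stretch is not the path's end: its energy stands 10.8 kcal/mol above the minimum at the product end of the path. The whole step comes out with a -35.4 kcal/mol reaction energy in electronic energy between the minima at the two ends of the path at B3LYP-D3(BJ)/def2-SVP in the gas phase. B3LYP-D3(BJ)/def2-SVP puts this step's reaction energy too high: on the same geometries ωB97M-V/def2-TZVP gives -40.7 kcal/mol.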